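What can be read off the drawing before any energy is asked for? The reactant is `N#Cc1ccc([C@H:8]([CH:7]=[CH2:2])[O:9][C:4]#[N:5])cc1`. C8 carries three things: a benzene ring with a cyano group at the position opposite, the vinyl group made of C7 and C2, and the oxygen O9 of a cyanate group, which continues through C4 to the terminal nitrogen N5. C2 is an unsubstituted methylene end. The product is `N#Cc1ccc(/[CH:8]=[CH:7]\[CH2:2][N:5]=[C:4]=[O:9])cc1`, in which the nitrogen sits on C2 and the oxygen ends the chain.

Which bonds have to change? N5-C2 forms. O9-C8 breaks. C8-C7 and O9-C4 rise to double bonds, C7-C2 drops to a single bond, and C4-N5 drops from a triple to a double bond. Counting round from C2 through C7, C8, O9 and C4 to N5 gives the six reacting atoms that make up the ring at the transition state.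

What would one expect from this alone? The forecaster reasoned that the electrons would shift round that ring in one event, so that no intermediate should appear and the path should run in a single stage. It reasoned that O9 leaves from a benzylic carbon, where the forecaster thought loosening would be cheap. The linear cyanate was expected to have to reach across to C2, so the forecaster pictured the breaking of O9-C8 running in front of the making of N5-C2. For the height of the barrier the forecaster argued that shifts of this type should be intrinsically facile, and that the aryl group on C8 should ease them further. As to the place of the transition state, the forecaster judged that both partial bonds would be roughly midway there, so it should be central.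

Now the numbers, and two conventions have to be fixed beforehand. On energies, what follows is electronic energy at B3LYP-D3(BJ)/def2-SVP in the gas phase wherever nothing else is named, with each barrier counted from the minimum at the reactant end of the path. On bonds, by bond order is meant the Wiberg bond order in the IAO basis.

Where do the atoms stand at the reactant end of the stretch? In the calculation, at 1% of the stretch of the path in which the bonds change the electronic energy at B3LYP-D3(BJ)/def2-SVP in the gas phase is 4.8 kcal/mol above the minimum at the reactant end of the path, with N5-C2 at 2.89 Å (bond order 0.02), O9-C8 at 1.55 Å (0.76).

How high is the top of the path? The computed profile shows an 11.1 kcal/mol barrier in electronic energy above the minimum at the reactant end of the path at B3LYP-D3(BJ)/def2-SVP in the gas phase. How firm is that figure? A second functional on the same geometry yields a 17.0 kcal/mol barrier in electronic energy above the minimum at the reactant end of the path at ωB97M-V/def2-TZVP//B3LYP-D3(BJ)/def2-SVP in the gas phase. Against the path's own value, the blind forecast of 21.0 kcal/mol for the barrier in electronic energy above the minimum at the reactant end of the path at B3LYP-D3(BJ)/def2-SVP in the gas phase was 9.9 kcal/mol too high.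

Where along the stretch does this top lie? The blind forecast that the transition state would be central does not hold: judged by how far the bond changes have come, the transition state is early.

Which of the two sigma bonds is the one to watch beyond the top? Concerning the sequence, the forecast that O9-C8 would change before N5-C2 along the path holds: along the path N5-C2 lags behind O9-C8.

Is there any pause on the way? The forecast that the path would run in one stage holds: along the path the bonds change in one stage.

What remains is the product end, where N5 and C2 and the distance from O9 to C8 are the things to look at: at 99% of the stretch of the path in which the bonds change the electronic energy at B3LYP-D3(BJ)/def2-SVP in the gas phase is 21.8 kcal/mol below the minimum at the reactant end of the path, with N5-C2 at 1.51 Å (bond order 0.90), O9-C8 at 2.82 Å (0.01).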